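Question: for the step `CC(C)(C[CH2:9]O)[C:1](O)=[O:8]>>CC1(C)C[CH:9](O)[C:1]1(O)[OH:8]`, which bonds change between which atoms, and what barrier does the step carry?

Answer: in `CC(C)(C[CH2:9]O)[C:1](O)=[O:8]`, C1 is the carbon of a carboxylic acid group; it carries the doubly bonded O8 and a hydroxyl group, and it is joined to a quaternary carbon bearing two methyl groups. C9 is the methylene carbon at the other end of the chain; it bears a hydroxyl group, H9 and one further hydrogen, and another methylene group links it to that quaternary carbon. What changes in this step is this: a carbon-carbon bond forms, a hydrogen-oxygen bond forms, a carbon-hydrogen bond breaks and a carbon-oxygen double bond becomes a single bond; the class of this step holds steps that start from one molecule, taken from two public data sets and computed anew, that share one pattern of such changes with it. For the class it counts which bonds change and which of them share an atom, nothing else in the molecule; no member has more than 10 non-hydrogen atoms.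

The chain between C1 and C9 holds two carbons, and the step joins its two ends directly: the new bond C9-C1 forms. C9-H9 breaks, O8-H9 forms, and C1-O8 drops to a single bond. At the saddle point, the reacting atoms C1, O8, H9 and C9 form a ring of four atoms.

The product `CC1(C)C[CH:9](O)[C:1]1(O)[OH:8]` is a cyclobutane, and its four-membered ring is what is new. C1 now bears two hydroxyl groups, one of them made up of O8 and H9, and C9 bears one hydroxyl group and one hydrogen.

Both barriers count from the minimum at the reactant end of the path, at B3LYP-D3(BJ)/def2-SVP in the gas phase, with geometries and harmonic frequencies of that level; in this class one molecule passes through the saddle point. Zero-point energy is what a molecule's vibrations keep at absolute zero; a barrier takes in its change from starting point to saddle point. This step's barrier: 88.7 kcal/mol in electronic energy, 84.6 kcal/mol with zero-point energy; the correction is -4.1 kcal/mol. Among 96 steps of this class the correction runs from -4.5 kcal/mol to -2.6 kcal/mol in four cases of five, with -3.5 kcal/mol as its median; the step told here lies inside that range. On a further step of the class take 3.5 kcal/mol off the electronic barrier and keep a margin of 1.0 kcal/mol: that held in at least four of five counted steps. Here: 88.7 kcal/mol less 3.5 kcal/mol leaves 85.2 kcal/mol, against 84.6 kcal/mol computed: 0.6 kcal/mol apart, inside the margin.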